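`[CH:4]#[N+:9][O-:5].CC[C:6]#[C:7]C>>CC[c:6]1[o:5][n:9][cH:4][c:7]1C`

`Br[C:4]#[N+:9][O-:5].CC[C:6]#[C:7]C>>CC[c:6]1[o:5][n:9][c:4](Br)[c:7]1C`

Each of the two reactions drawn here, read from left to right, is a 1,3-dipolar cycloaddition of a nitrile oxide to an alkyne.

The one change lies on C4: the hydrogen member has a hydrogen atom there, the bromo member a bromine atom. In both members C4 is the carbon end of a nitrile oxide, a chain of C4, N9 and O5 with a triple bond C4-N9, a positive charge on N9 and a negative charge on O5. The partner is the same in both: an alkyne whose triple bond C7-C6 carries a methyl group on C7 and an ethyl group on C6. Two bonds form, C4-C7 and O5-C6, and these close a ring of C4, N9, O5, C6 and C7. C4 takes one of the new bonds, so the changed group sits directly on a reacting atom. The triple bonds C4-N9 and C7-C6 become ring bonds. The products are five-membered isoxazole rings with the ethyl group on C6 and the methyl group on C7; C4 holds hydrogen in the hydrogen member's product and bromine in the bromo member's.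

For either member a barrier is the height above the separated molecules; no structure is optimised anew in the solvent model: the geometries are the gas-phase ones; which barrier is the lower is said only for gaps over 1.0 kcal/mol; the kind of energy and the level stay the same throughout: electronic energy, at B3LYP-D3(BJ)/def2-SVP. The barriers in the gas phase are 13.6 kcal/mol for the hydrogen member and 8.6 kcal/mol for the bromo member; the bromo member's is the lower by 5.0 kcal/mol. For the hydrogen member the barrier in a conductor-like polarizable continuum model of toluene is 14.7 kcal/mol, for the bromo member it is 9.9 kcal/mol; between the two lies a gap of 4.8 kcal/mol, the bromo member being the lower. The change from the gas phase to the conductor-like model of toluene moves the hydrogen member's barrier by +1.1 kcal/mol and the bromo member's by +1.3 kcal/mol; with its sign, as the bromo member's barrier less the hydrogen member's, the gap reads -5.0 kcal/mol and then -4.8 kcal/mol: a move of 0.2 kcal/mol. Over 101 counted pairs, made of 82 reactions of this class, barriers move by 1.1 kcal/mol in the median, gaps by 0.2 kcal/mol, each taken without its sign; in eight of ten pairs the gap moves by 0.4 kcal/mol at most; counted over the 51 pairs whose gap is called in the gas phase: the same order in the conductor-like model of toluene in 46, the other order in none, too close to call in 5; this pair is one of those counted. Should a further pair of this class come up, the gap in the conductor-like model of toluene is estimated as the gap in the gas phase, plus or minus 0.4 kcal/mol in eight cases of ten; a single barrier is another matter: its median move, 1.1 kcal/mol, is at least twice the gap's, 0.2 kcal/mol; the 0.4 kcal/mol comes from the spread of the gaps' moves and holds nothing of the error of the continuum model. For this pair the gap's move is 0.2 kcal/mol: within the 0.4 kcal/mol of eight in ten; the order of the two holds, with the bromo member the lower in the gas phase as in the conductor-like model of toluene.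

How often such an estimate holds was counted on some computed cases of the class; for further cases it may hold less often.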